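Which bonds change in `C[C:9]1(C)[C:4](=O)[O:3][C@H:8]1c1ccc(Br)cc1>>C[C:9](C)=[CH:8]c1ccc(Br)cc1.O=[C:4]=[O:3]`, and what barrier does this step have?

The step drawn here, read from left to right, is a loss of carbon dioxide from a beta-lactone ([2+2] cycloreversion to an alkene).

C9-C4 and C8-O3 are the two bonds that break, and one reactant molecule gives two product molecules. The reactant holds a four-membered ring that runs through C9, C4, O3 and C8 and back to C9. C4 is the carbonyl carbon of the ring, with a doubly bonded oxygen outside the ring, and O3 is the ring oxygen between C4 and C8. C9 carries two methyl groups and no hydrogen. C8 carries one hydrogen and a para-bromophenyl group, and it is the one stereocentre in the drawing. On the product side, C9-C8 rises to a double bond, which makes the first product a trisubstituted alkene conjugated with the aryl ring as drawn, and C8 is a stereocentre there no longer. O3-C4 rises to a double bond as well, and the carbon C4, with O3 and the carbonyl oxygen, is the second product, carbon dioxide. No atom in the reactant or the products bears a formal charge.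

One level serves throughout, B3LYP-D3(BJ)/def2-SVP, and the energies are electronic; the structures are the gas-phase ones throughout, and a solvent model is laid on them in single-point calculations; every barrier is taken from the reactant at its lowest located minimum. This step has a barrier of 37.0 kcal/mol in the gas phase and one of 34.6 kcal/mol in a conductor-like polarizable continuum model of toluene, and the shift is -2.4 kcal/mol. Taking the 172 counted steps of the class together, this change of medium moves the barrier by -2.1 kcal/mol in the median; -3.5 kcal/mol to -0.3 kcal/mol covers eight of ten steps; this step belongs to those counted and lies within that span. For a further step that belongs to this class, the class's rule gives that step's barrier in the conductor-like model of toluene as the one in the gas phase less 2.1 kcal/mol; the margin that goes with the estimate is 1.8 kcal/mol (so far does the span reach from its median); no error of a continuum model is in that margin, only the spread of the shift; more than half of the median shift is margin here (1.8 kcal/mol of 2.1 kcal/mol): the direction carries to a further step, the size much less so. With this step's own numbers the rule reads 37.0 kcal/mol less 2.1 kcal/mol, or 34.9 kcal/mol; computed in the conductor-like model of toluene, the barrier is 34.6 kcal/mol, so that 0.3 kcal/mol lies between the two, inside the margin; the barrier in the gas phase, left as it is, lies 2.4 kcal/mol from the value computed in the conductor-like model of toluene. B3LYP-D3(BJ)/def2-SVP puts this step's gas-phase barrier too low: on the same geometries ωB97M-V/def2-TZVP gives 44.1 kcal/mol.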